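Student: If I see only the drawn structures of this fragmentation, how high a barrier and what kind of transition state can I guess, and how does such a guess compare with the calculation?

Tutor: Let us begin with what a forecaster thought on seeing nothing but the structures. The forecaster pictured an alkyl group shifting within a single cyclic array while a carbon-carbon bond is cut. The forecaster reasoned that a saturated carbon would bridge two partners poorly in such an arrangement. It reasoned that a ring of four reacting atoms should be electronically disfavoured. The forecaster thought the two carbonyl oxygens could help somewhat, and it thought the methyl and ethyl groups would steady the partial charges. The forecaster argued that two sigma bonds would have to be given up for one new sigma bond and one pi bond, so it expected a costly climb. The forecaster judged that bond making and bond breaking should be in balance, so it expected a central transition state. It expected both bonds to the migrating carbon to be stretched at the saddle point, and it guessed that the breaking one would be the longer of the two.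

Now read the structures yourself. The reactant is `C[CH2:2][C:5](=O)[CH:3](C)[CH:7]=O`. The products are `C[CH:3]=[C:5]=O` and `C[CH2:2][CH:7]=O`. Between these pictures C2-C7 forms, C3-C7 breaks and C2-C5 breaks, while C3-C5 rises to a double bond. The four atoms C2, C5, C3 and C7 make up the ring at the saddle point.

What does that ring look like? For the geometry the calculation gives 1.94 Å for C2-C7 and 1.65 Å for C3-C7 and 2.30 Å for C2-C5 at the transition state. To ask how much each bond has changed we need a convention: by bond order is meant the Wiberg bond order in the IAO basis, by charge the IAO charge, at B3LYP-D3(BJ)/def2-SVP on the data set's geometries. The calculation then gives a C2-C7 bond order of 0.53 at the transition state, a C3-C7 bond order of 0.73 and a C2-C5 bond order of 0.24. The bond that stays shows a C3-C5 bond order of 1.15. On how far each has come: C2-C7 stands at 52% of its change in bond order, and C2-C5 stands at 76% of its change in bond order. For the remaining bond, C3-C7 stands at 26% of its change in bond order. Averaged over the ring, the three forming and breaking bonds have made 51% of their change in bond order on average. The calculation also gives a synchronicity of 0.75 at the transition state. The charges at the two atoms that part are a charge of -0.38 e on C2 at the transition state and a charge of 0.51 e on C5.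

Now the energies, and with them a word on convention: the level is B3LYP-D3/TZVP in the gas phase and the energies are given in electronic energy, unless something else is named; a barrier is counted from the reactant as the data set optimised it on its own. The energies are the RGD1 data set's own, at B3LYP-D3/TZVP; the set assigned the saddle point to this reaction with a trained classifier and reports no path followed from it at a DFT level; bond orders and charges are ours, at B3LYP-D3(BJ)/def2-SVP on the data set's geometries. For the climb the calculation gives a barrier of 81.3 kcal/mol in electronic energy at B3LYP-D3/TZVP in the gas phase (above the reactant as the data set optimised it on its own). For the balance between the two sides it gives a reaction energy of 24.8 kcal/mol in electronic energy at B3LYP-D3/TZVP in the gas phase (between the molecules of the two sides, each as the data set optimised it on its own). For the back reaction, ketene plus aldehyde, it gives a reverse barrier of 56.5 kcal/mol in electronic energy at B3LYP-D3/TZVP in the gas phase (above the separate products, each as the data set optimised it on its own).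

That leaves the guesses, one at a time. On the height: the blind forecast of 62.0 kcal/mol for the barrier in electronic energy at B3LYP-D3/TZVP in the gas phase (above the reactant as the data set optimised it on its own) came out 19.3 kcal/mol too low. On the forming bond: the blind forecast of 2.10 Å for C2-C7 at the transition state came out 0.16 Å too long. On the breaking bond to the ketone carbon: the forecast of 2.18 Å for C2-C5 came out 0.12 Å too short, which counts as a hit. On the look of the saddle point: the blind forecast that the transition state would be central holds: this is a central transition state.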